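Look at the bonds with me. Between the diene `[CH2:1]=[CH:6][C:3](=[CH2:7])Br` and the aldehyde `[O:4]=[CH:2]C(F)(F)F`, C7-C2 forms and C1-O4 forms. Inside the diene, C3-C6 rises to a double bond, while C7-C3 drops to a single bond and C6-C1 drops to a single bond. In the aldehyde, C2-O4 drops to a single bond. What comes out? The product `FC(F)(F)[C@@H:2]1[CH2:7][C:3](Br)=[CH:6][CH2:1][O:4]1`, with bromine still on C3 and the trifluoromethyl group still on C2. At the saddle point the reacting atoms form a ring of six atoms, and its shape is exo.

Now ask how high the barrier is. You will find that this question needs a second one: a barrier in which kind of energy? A convention comes before any number: barriers are counted from the separated molecules; unless something else is named they are given in electronic energy, in the gas phase, at ωB97M-V/def2-TZVP//B3LYP-D3(BJ)/def2-SVP.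

On that footing, the saddle point has a barrier in electronic energy above the separated molecules at ωB97M-V/def2-TZVP//B3LYP-D3(BJ)/def2-SVP in the gas phase that comes to 17.4 kcal/mol. This is the bare value, with the nuclei treated as if they stood still.

What is zero-point energy? It is the vibrational energy that a molecule keeps even in its lowest vibrational state, so every stationary point carries its own amount. In this case, going from electronic energy to electronic energy with zero-point energy at B3LYP-D3(BJ)/def2-SVP in the gas phase raises the barrier, counted from the separated molecules, by 1.9 kcal/mol. With that term included, you get a barrier in electronic energy with zero-point energy above the separated molecules at ωB97M-V/def2-TZVP//B3LYP-D3(BJ)/def2-SVP in the gas phase that comes to 19.3 kcal/mol.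

Next in line is the enthalpy, and here the calculation finds a barrier in enthalpy above the separated molecules at ωB97M-V/def2-TZVP//B3LYP-D3(BJ)/def2-SVP in the gas phase that comes to 18.4 kcal/mol.

And the free energy? For this change of kind, going from electronic energy to free energy (harmonic, 1 atm) at B3LYP-D3(BJ)/def2-SVP in the gas phase raises the barrier, counted from the separated molecules, by 15.4 kcal/mol. The same saddle point is then quoted with a barrier in free energy (harmonic, 1 atm) above the separated molecules at ωB97M-V/def2-TZVP//B3LYP-D3(BJ)/def2-SVP in the gas phase that comes to 32.8 kcal/mol.

Does the standard state matter? Quoted at the other standard state, the step has a barrier in free energy (harmonic, 1 M) above the separated molecules at ωB97M-V/def2-TZVP//B3LYP-D3(BJ)/def2-SVP in the gas phase that comes to 30.9 kcal/mol.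

One choice is left, the treatment of the low modes. With it, the computed result is a barrier in free energy (low modes after Grimme, 1 atm) above the separated molecules at ωB97M-V/def2-TZVP//B3LYP-D3(BJ)/def2-SVP in the gas phase that comes to 33.3 kcal/mol.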